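A: On seeing `CCC(=O)[CH2:8][C@H:7](CC)[O:6][C:4](SC)=[S:9]>>CCC(=O)/[CH:8]=[CH:7]\CC.CS[C:4](=[O:6])[SH:9]`, the forecaster thought of S9 as an internal base that would pull H8 off C8 and stretch C7-O6. The step drawn here, read from left to right, is a Chugaev elimination.

B: Which atoms would take part in the cycle?

A: The forecaster pictured a ring of six atoms: C8, H8, S9, C4, O6 and C7.

B: What stands out in this substrate?

A: As drawn, C8 carries the ketone carbonyl on one side and C7 on the other, and O6 joins C7 to C4. The forecaster reasoned that this ketone should make H8 unusually acidic for an aliphatic hydrogen. It expected negative character developing at C8 to spread into the carbonyl, and it expected the product alkene to gain from conjugation with the ketone.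

B: Where did that lead on the barrier?

A: The forecaster concluded that the barrier should lie clearly below that of a simple, unactivated relative.

B: And the hydrogen in flight?

A: The forecaster expected H8 to sit roughly midway between C8 and S9, with H8-C8 stretched and H8-S9 partly formed. It judged that bond breaking and bond forming would be balanced, and that the transition state would be central.

B: Now the calculation. On what footing do its energies stand?

A: The setting, unless another is named: electronic energy with zero-point energy, ωB97M-V/def2-TZVP//B3LYP-D3(BJ)/def2-SVP, the gas phase, with a barrier measured from the minimum at the reactant end of the path.

B: How high is the climb?

A: The calculation arrives at a barrier of 27.4 kcal/mol at ωB97M-V/def2-TZVP//B3LYP-D3(BJ)/def2-SVP in the gas phase, in electronic energy with zero-point energy, above the minimum at the reactant end of the path. The blind forecast of 33.0 kcal/mol for the barrier in electronic energy with zero-point energy above the minimum at the reactant end of the path at ωB97M-V/def2-TZVP//B3LYP-D3(BJ)/def2-SVP in the gas phase lies 5.6 kcal/mol over the calculated value. For the step as a whole it has a -3.3 kcal/mol reaction energy at ωB97M-V/def2-TZVP//B3LYP-D3(BJ)/def2-SVP in the gas phase, in electronic energy with zero-point energy, between the minima at the two ends of the path.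

B: Back to the hydrogen. What happens on the carbon side?

A: The path begins with an H8-C8 distance of 1.10 Å at the reactant end of the path. The optimised saddle point has an H8-C8 distance of 1.26 Å at the transition state. The forecast of 1.38 Å for H8-C8 is 0.12 Å longer than the calculated value.

B: And on the sulfur side?

A: The same structure shows an H8-S9 distance of 1.79 Å. The forecast of 1.62 Å for H8-S9 is 0.17 Å shorter than the calculated value. The path ends with an H8-S9 distance of 1.37 Å at the product end of the path.

B: What of the other bond being cut?

A: For C7-O6 the path begins with a C7-O6 distance of 1.46 Å at the reactant end of the path, and the saddle point has a C7-O6 distance of 2.12 Å at the transition state.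

B: Lengths are one measure. What about the bonding itself?

A: By bond order is meant the Wiberg bond order in the IAO basis, by charge the IAO charge, at B3LYP-D3(BJ)/def2-SVP. At the saddle point the calculation finds a bond order of 0.55 for H8-C8 at the transition state and a bond order of 0.34 for H8-S9, along with a bond order of 0.27 for C7-O6. The bond order of C7-O6 at the transition state, 0.27, is smaller than that of H8-C8, 0.55.

B: And the other bonds of the ring?

A: The heavy-atom part of the ring shows a bond order of 1.26 for C8-C7 at the transition state, a bond order of 1.53 for O6-C4 and a bond order of 1.27 for C4-S9.

B: Does the oxygen that leaves C7 carry a different charge?

A: O6 appears as O6 with a charge of -0.31 e at the reactant end of the path, and the saddle point has O6 with a charge of -0.44 e at the transition state.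

B: How far has each of the three bonds come?

A: H8-C8 has covered 42% of the way to its product bond order. For the sulfur side, H8-S9 has covered 38% of the way to its product bond order. For the oxygen side, C7-O6 has covered 68% of the way to its product bond order. At the transition state, C7-O6 is further along than H8-C8.

B: And the saddle point as a whole?

A: On average the three forming and breaking bonds stand at 49% of their change in bond order at the transition state. The blind forecast that the transition state would be central holds: the saddle point is central.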